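`C[C@H:6]1[CH:4]=[C:3](OC(F)(F)F)[CH2:5][C:2](=O)[O:1]1`

Notes for later; read the drawing before anything else. Start with the groups on the reacting atoms. C6 carries a methyl group and one hydrogen, and it is bonded to O1 and C4. C3 carries a trifluoromethoxy group and is double-bonded to C4, which holds one hydrogen. C5 is a methylene between C3 and C2. C2 carries the carbonyl oxygen and is bonded to O1, so C2 and O1 make up the ester link. The ring is six-membered as drawn.

Drawn in full, the step is `C[C@H:6]1[CH:4]=[C:3](OC(F)(F)F)[CH2:5][C:2](=O)[O:1]1>>C/[CH:6]=[CH:4]\[C:3](OC(F)(F)F)=[CH2:5].O=[C:2]=[O:1]`. Right of the arrow stand two molecules: an open-chain diene that keeps the methyl group and the trifluoromethoxy group, and carbon dioxide, built from C2, O1 and the carbonyl oxygen.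

Now the changes, bond by bond. C5-C2 breaks. C6-O1 breaks. These are the two bonds on either side of the ester link. C5-C3 rises to a double bond. C4-C6 rises to a double bond. O1-C2 rises to a double bond. C3-C4 drops to a single bond. The chain C6, C4, C3, C5 becomes the diene.

As drawn, from left to right, this step is a retro-hetero-Diels-Alder loss of carbon dioxide from a 3,6-dihydro-2-pyranone to a diene.

What would one expect from the structures alone? The forecaster pictured six electrons moving round the ring in one cycle. It reasoned that this would give a single transition state and one stage for all the bond changes. The forecaster argued that the two breaking bonds would differ in character. The forecaster judged that C6-O1 would be the weaker and the more polar one. It thought that the methyl group on C6 would stabilise positive character building up at that carbon. C5-C2 should give way once the O1-C2 unit was turning into carbon dioxide. The forecaster concluded that C6-O1 would change first and that C5-C2 would follow in the same stage.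

For the height of the barrier, the reasoning went another way. The forecaster assumed that carbon dioxide loss from rings of this kind would need strong heating, and it inferred a barrier height from that. The forecaster expected a small effect from the trifluoromethoxy group, and it thought that the methyl group would lower the barrier somewhat. The forecaster reasoned that the stability of carbon dioxide would be offset by the loss of the two sigma bonds, so the overall energy change should be mild and the transition state should sit near the middle of the path.

Now the path itself. Energies are given in electronic energy at B3LYP-D3(BJ)/def2-SVP in the gas phase, unless something else is named, and a barrier is counted from the minimum at the reactant end of the path. Bond orders are Wiberg bond orders in the IAO basis.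

The things to watch are the lengths and bond orders of the two breaking bonds, C5-C2 and C6-O1. Take a point near the start of the stretch. 4% into the stretch of the path in which the bonds change, the electronic energy at B3LYP-D3(BJ)/def2-SVP in the gas phase stands at 13.3 kcal/mol above the minimum at the reactant end of the path; C5-C2 is 1.53 Å long (bond order 0.93), C6-O1 is 1.62 Å long (0.81).

Next question: where on this stretch is the top of the climb? The transition state lies at 54% of the stretch of the path in which the bonds change. The blind forecast that the transition state would be central holds: judged by how far the bond changes have come, the transition state is central.

How high is that top? The climb comes out as a barrier of 40.2 kcal/mol in electronic energy above the minimum at the reactant end of the path at B3LYP-D3(BJ)/def2-SVP in the gas phase. Beside it stands a barrier of 46.2 kcal/mol in electronic energy above the minimum at the reactant end of the path at ωB97M-V/def2-TZVP//B3LYP-D3(BJ)/def2-SVP in the gas phase. As for the height, the blind forecast of 42.0 kcal/mol for the barrier in electronic energy above the minimum at the reactant end of the path at B3LYP-D3(BJ)/def2-SVP in the gas phase came out 1.8 kcal/mol too high, which counts as a hit.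

Do the two breaking bonds go together or one after the other? C6-O1 is half changed at 39% of the stretch of the path in which the bonds change, and C5-C2 is half changed at 64% of that stretch. At the transition state, C5-C2 is less advanced than C6-O1. For the sequence of the two, the blind forecast that C6-O1 would change before C5-C2 along the path holds: along the path C5-C2 lags behind C6-O1. Then the shape of the path: the forecast that the path would run in one stage holds: along the path the bonds change in one stage.

One more look at the same two bonds, close to where the stretch stops. 97% into the stretch of the path in which the bonds change, the electronic energy at B3LYP-D3(BJ)/def2-SVP in the gas phase stands at 19.9 kcal/mol above the minimum at the reactant end of the path; C5-C2 is 2.31 Å long (bond order 0.10), C6-O1 is 2.55 Å long (0.01). The point at 97% of that stretch is not the path's end: its energy stands 20.2 kcal/mol above the minimum at the product end of the path. The calculation gives a reaction energy of -0.3 kcal/mol in electronic energy between the minima at the two ends of the path at B3LYP-D3(BJ)/def2-SVP in the gas phase.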